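Six atoms make up the ring in which the bonds change at the saddle point, and you find them labelled in this reaction: `Cl[C:3]1=[CH:6][CH:9]=[CH:1]CC1.O=C[CH:5]=[CH2:8]>>O=C[C@@H:5]1[C@H:1]2CC[C@:3](Cl)([CH:6]=[CH:9]2)[CH2:8]1`. As drawn, from left to right, this step is a Diels-Alder reaction. What are the two molecules? On the left you have a chlorinated cyclohexadiene, a carbon ring with two methylene groups and a diene unit. C3-C6 and C9-C1 are its double bonds, and the single bond C6-C9 joins them. C3 carries the chlorine, while C6, C9 and C1 carry one hydrogen each. Its partner is acrolein. There the double bond is C8-C5: C8 is a methylene end, and C5 bears one hydrogen and the formyl group. Which bonds change? C3-C8 forms, joining the chlorine-bearing carbon to the methylene end. C1-C5 forms, joining the other diene terminus to the formyl-bearing carbon. C3-C6, C9-C1 and C8-C5 each drop to a single bond, and C6-C9 rises to a double bond. What is new in the product? A bridge of two carbons, C5 and C8, now spans C1 and C3, and both of those are bridgeheads: C3 bears the chlorine, C1 a hydrogen. The formyl group stands on the bridge at C5, next to C1.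
Measured from the separated molecules, the two barriers share one level, B3LYP-D3(BJ)/def2-SVP, which also gave geometries and harmonic frequencies; each gas counts as ideal, 1 atm, 298.15 K; in this class two molecules meet at the saddle point. Zero-point energy, thermal enthalpy and entropy all change on the way up; the first two changes, and minus the temperature times the third, make the electronic barrier a free energy of activation. For this step the calculation gives 10.5 kcal/mol in electronic energy and 25.8 kcal/mol in free energy: its correction is +15.3 kcal/mol. At the saddle point the two partners travel and tumble as one body; the free motion that is lost shows in the entropy term, +14.2 kcal/mol by itself. In the 3,917 steps counted for this class the median correction is +15.0 kcal/mol, four in five from +14.2 kcal/mol to +15.8 kcal/mol; this step's correction lies inside that range. On a further step of the class add 15.0 kcal/mol to the electronic barrier and keep a margin of 0.8 kcal/mol: that held in at least four of five counted steps. For this step the sum is 25.5 kcal/mol, the computed barrier 25.8 kcal/mol: a gap of 0.3 kcal/mol, inside the margin. With the geometries unchanged, a better level, ωB97M-V/def2-TZVP, gives this step an electronic barrier of 17.7 kcal/mol.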